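I start with what the forecaster had in front of it. It had the drawn structures. It had the list of bonds that change, and it knew which level and which medium were asked for. It had no number from the calculation, neither an energy nor a length. I keep to the same order: structures first, numbers afterwards.

The step as drawn: `O=[C:4]1[CH:6]=[C:5](C(F)(F)F)[C@@H:3]1c1ccoc1>>O=[C:4]=[CH:6]/[C:5](C(F)(F)F)=[CH:3]/c1ccoc1`.

As drawn, from left to right, this step is an electrocyclic ring opening of a cyclobutenone to a vinylketene.

I read the left side first. The ring there has four atoms. C4 carries the oxygen as a carbonyl. C6 carries one hydrogen and a double bond to C5. C5 carries the trifluoromethyl group. C3 carries one hydrogen and the furyl group, and it closes the ring back to C4. That makes C3 the one saturated ring carbon.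

Now the right side. The ring is gone. C4 stands between the oxygen and C6 with two double bonds, the ketene end. C5 is double-bonded to C3, and the furyl group stays on C3.

I do the bookkeeping. C4-C3 breaks. C4-C6 rises to a double bond. C5-C3 rises to a double bond. C6-C5 drops to a single bond. One bond breaks, none forms, and the other three only shift in order.

Now the forecaster's line of thought. The forecaster reasoned that the ketene formed by the opening would ease the step. The forecaster expected the furyl group on C3 to ease it further, since that group should delocalise the character developing at C3. The forecaster thought the trifluoromethyl group on C5 would matter less, since it stood one atom away from the breaking bond. From these points the forecaster inferred a figure for the barrier.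

Then the geometry. The forecaster pictured C4-C3 stretched beyond a normal single bond but short of full separation. It reasoned that substantial bonding would remain at the saddle point. It concluded that the transition state should be central, with the bond roughly midway through breaking.

I turn to the calculation now and take the energies one at a time. First the convention. Unless something else is named, an energy here is an enthalpy at ωB97M-V/def2-TZVP on geometries from B3LYP-D3(BJ)/def2-SVP in the gas phase, and a barrier is counted from the minimum at the reactant end of the path.

I ask what the surroundings do to the climb. Going from the gas phase to the SMD (solvation model based on density) continuum model of acetonitrile at B3LYP-D3(BJ)/def2-SVP, in electronic energy, raises the barrier, counted from the minimum at the reactant end of the path, by 1.3 kcal/mol. Going from the gas phase to the SMD (solvation model based on density) continuum model of toluene at B3LYP-D3(BJ)/def2-SVP, in electronic energy, moves the barrier, counted from the minimum at the reactant end of the path, by 0.9 kcal/mol, which counts as about the same.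

Then the two ends of the path. The step as a whole comes with a reaction energy of -3.5 kcal/mol in enthalpy between the minima at the two ends of the path at ωB97M-V/def2-TZVP//B3LYP-D3(BJ)/def2-SVP in the gas phase.

Now the height itself. With the saddle point and the minima on both sides kept as optimised at B3LYP-D3(BJ)/def2-SVP, the barrier in enthalpy above the minimum at the reactant end of the path in the gas phase comes to 17.9 kcal/mol at B3LYP-D3(BJ)/def2-SVP, 21.5 kcal/mol at M06-2X/6-311+G(d,p), 21.3 kcal/mol at M06-2X/def2-TZVP, 22.6 kcal/mol at ωB97X-D/def2-TZVP and 22.6 kcal/mol at ωB97M-V/def2-TZVP. The blind forecast of 26.0 kcal/mol for the barrier in enthalpy above the minimum at the reactant end of the path at ωB97M-V/def2-TZVP//B3LYP-D3(BJ)/def2-SVP in the gas phase lies 3.4 kcal/mol over the calculated value.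

Next I go to the breaking bond. The optimised geometries give a C4-C3 distance of 1.58 Å at the reactant end of the path and a C4-C3 distance of 2.09 Å at the transition state. The forecast of 2.12 Å for C4-C3 is 0.03 Å longer than the calculated value and counts as a hit.

Now I look at the electrons around the ring. The charges are IAO charges and the bond orders are of Wiberg's kind, in the IAO basis, at B3LYP-D3(BJ)/def2-SVP. The bond that breaks shows a C4-C3 bond order of 0.42 at the transition state. The other three bonds show a C4-C6 bond order of 1.28, a C5-C3 bond order of 1.23 and a C6-C5 bond order of 1.47.

The two ends of the breaking bond come next. For the carbonyl carbon the calculation has 0.39 e on C4 at the reactant end of the path and 0.39 e on C4 at the transition state. The ring carbon bearing the furyl group carries -0.16 e on C3 at the reactant end of the path and -0.21 e on C3 at the transition state.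

One question remains. How far has the breaking bond come? C4-C3 stands at 55% of its change in bond order. Along the path the bonds change in one stage. The blind forecast that the transition state would be central holds: the saddle point is central.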